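Both reactants, `N/C=C/[CH:1](O)[OH:8]` and `CN(C)C[CH:1](O)[OH:8]`, carry two hydroxyl groups and one hydrogen, H1, on C1, and H8 sits on the hydroxyl oxygen O8. The one change is the third group on C1, the very atom that gives up H1. In the 2-aminovinyl (trans) member a carbon-carbon double bond is attached straight to C1, with the nitrogen at its far end. In the (dimethylamino)methyl member a methylene carbon stands between C1 and the nitrogen. In both, C1-H1 breaks, O8-H8 breaks, H8-H1 forms and C1-O8 rises to a double bond, with C1, O8, H8 and H1 as a ring of four atoms at the transition state.

The forecaster pictured H1 leaving as a hydride-like fragment and H8 as a proton-like one. The forecaster reasoned that C1 would carry a developing positive charge at the transition state. The forecaster reasoned that the vinyl group could spread that charge toward the nitrogen. The conjugated acid on the product side should be helped too. The saturated group was thought to offer only weak help by induction. The forecaster argued that its nitrogen could bind a hydroxyl hydrogen in the reactant and raise the barrier measured from that minimum. The forecaster expected the 2-aminovinyl (trans) member to have the lower barrier, and it guessed a size for the gap too.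

Barriers are counted from the minimum at the reactant end of the path; unless something else is named they are given in electronic energy, in the gas phase, at ωB97M-V/def2-TZVP//B3LYP-D3(BJ)/def2-SVP. On the ranking of the two members: the blind forecast that the 2-aminovinyl (trans) member would have the lower barrier holds: the barrier in electronic energy above the minimum at the reactant end of the path at ωB97M-V/def2-TZVP//B3LYP-D3(BJ)/def2-SVP in the gas phase for the 2-aminovinyl (trans) member, 68.0 kcal/mol, is lower than that for the (dimethylamino)methyl member, 73.4 kcal/mol. The blind forecast of 5.0 kcal/mol for the gap by which the 2-aminovinyl (trans) member would lie below the other, both barriers taken in electronic energy above the minimum at the reactant end of the path at ωB97M-V/def2-TZVP//B3LYP-D3(BJ)/def2-SVP in the gas phase, came out 0.4 kcal/mol too small, which counts as a hit. In the calculation, the barrier in electronic energy above the minimum at the reactant end of the path at ωB97M-V/def2-TZVP//B3LYP-D3(BJ)/def2-SVP in the gas phase of the (dimethylamino)methyl member lies 5.4 kcal/mol above that of the 2-aminovinyl (trans) member. A second look at the barriers brings a barrier for the 2-aminovinyl (trans) member of 60.9 kcal/mol in electronic energy above the minimum at the reactant end of the path at B3LYP-D3(BJ)/def2-SVP in the gas phase. Beside it stands a barrier for the (dimethylamino)methyl member of 69.2 kcal/mol in electronic energy above the minimum at the reactant end of the path at B3LYP-D3(BJ)/def2-SVP in the gas phase.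

Now each member's transition state. The bond orders are of Wiberg's kind, in the IAO basis, at B3LYP-D3(BJ)/def2-SVP. The changed group stands on C1. The bond to ask about next is C1-H1. In the optimised structures, the share of its change in bond order that C1-H1 has made at the transition state of the 2-aminovinyl (trans) member, 75%, is larger than that at the transition state of the (dimethylamino)methyl member, 66%. Then comes O8-H8, on the oxygen joined to C1. By the calculation, the share of its change in bond order that O8-H8 has made at the transition state of the 2-aminovinyl (trans) member, 47%, is smaller than that at the transition state of the (dimethylamino)methyl member, 63%. H8-H1, the one new bond, comes next, with the mean progress of all three bonds and how evenly they change. The two members are about the same in the mean share of their change in bond order that the three forming and breaking bonds have made, the share of its change in bond order that H8-H1 has made and the synchronicity, all at the transition state.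

Each member's own bonds can be sorted as well. At the transition state of the 2-aminovinyl (trans) member, C1-H1 is further along than O8-H8, and at the transition state of the 2-aminovinyl (trans) member, H8-H1 is less advanced than C1-H1. At the transition state of the (dimethylamino)methyl member, C1-H1 and O8-H8 are about equally far along. C1-H1 is further along than H8-H1 at the transition state of the (dimethylamino)methyl member, and O8-H8 is further along than H8-H1 at the transition state of the (dimethylamino)methyl member. As for the position on the path, the transition state is central in both members. Where each step ends comes next. The reaction energy in electronic energy between the minima at the two ends of the path at ωB97M-V/def2-TZVP//B3LYP-D3(BJ)/def2-SVP in the gas phase for the (dimethylamino)methyl member, 1.6 kcal/mol, is higher than that for the 2-aminovinyl (trans) member, -4.6 kcal/mol.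

Does the share of its change that O8-H8 has made go along with the barrier here?

In this pair the lower barrier in electronic energy above the minimum at the reactant end of the path at ωB97M-V/def2-TZVP//B3LYP-D3(BJ)/def2-SVP in the gas phase goes with the smaller share of its change in bond order that O8-H8 has made at the transition state.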